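First look at the drawing: `COc1cc(-c2nc3cc(-c4cn(Cc5ccccc5)c5ccccc45)sc3[c:2](=[O:3])[nH:4]2)cc(OC)c1OC.C[OH:9]>>COc1cc(-c2nc3cc(-c4cn(Cc5ccccc5)c5ccccc45)sc3[c:2]([OH:3])[n:4]2)cc(OC)c1OC.C[OH:9]`. The forecaster thought of methanol as a relay between the ring nitrogen and the carbonyl oxygen. The forecaster pictured the two partners as a cyclic pair, with H4 reaching to O9 and H9 reaching to O3. The forecaster expected both protons to move in one event, with no charged intermediate.

The forecaster reasoned that a bare shift would be very costly and that the relay should remove most of that cost. Bent hydrogen bridges should still cost some energy. The forecaster expected loss of zero-point energy to bring the barrier down, since two hydrogen stretching modes would be lost at the transition state. The forecaster assumed a small entropy penalty, since the reference would be a pair already bound. The forecaster concluded with a single figure for the free-energy barrier.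

For the geometry the forecaster judged the carbonyl oxygen a good base. The methanol proton should sit well toward it, while the more acidic nitrogen-bound proton should follow in concert. H9 should lie near the middle of the bridge between O3 and O9, slightly nearer O3.

In kind, the step is a proton shift from a nitrogen to the oxygen of the carbonyl group beside it, with methanol carrying the proton. On the left of the drawing, N4 is bonded to H4, C2 carries O3 as a carbonyl, and H9 is bonded to O9 of the methanol. On the right, the former H9 is bonded to O3, and the former H4 is bonded to O9 of the methanol. So N4-H4 and H9-O9 break while O3-H9 and H4-O9 form.

The energy comes next. The energies and structures were produced by a neural network potential named OrbMol v2. The potential mimics ωB97M-V with def2-TZVPD. Every electronic energy carries a correction from a small network trained on similar steps at the potential's target DFT level. Numbers mean gas-phase free energy (low modes treated after Grimme, at 298 K and 1 atm), measured from the complex of the two partners. For the step as a whole, the computation shows an energy change of 4.3 kcal/mol between the minima at either end, where the products stay together as one complex. The step itself carries a 13.2 kcal/mol barrier, and the blind forecast of 12.0 kcal/mol for the barrier turned out 1.2 kcal/mol too low. The barrier counts from one conformer and arrangement of the partners, and a lower one is not ruled out.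

Now the bonds. GFN2-xTB provided the bond orders, of Wiberg's kind. Begin with H4. The reactant has N4-H4 of length 1.02 Å at the reactant end, and the transition state shows N4-H4 at 1.26 Å in the transition state. On the methanol side, the transition state shows H4-O9 at 1.23 Å at the transition state, and the product has H4-O9 at 0.98 Å at the path's end. The bond orders at the saddle point are N4-H4 with a bond order of 0.44 at the saddle point and H4-O9 with a bond order of 0.43. At the carbonyl group, the transition state shows C2-O3 with a bond order of 1.34.

Now H9. Its bond orders at the transition state are H9-O9 with a bond order of 0.42 and O3-H9 with a bond order of 0.42. The reactant has H9-O9 of length 0.98 Å at the reactant end of the path. The computed saddle point has an H9-O9 separation of 1.22 Å. The forecast of 1.25 Å for H9-O9 turned out 0.03 Å too long. On the carbonyl side, the product has O3-H9 of length 0.99 Å at the path's end. The computed saddle point has O3-H9 at 1.21 Å in the transition state. The forecast of 1.17 Å for O3-H9 ended up 0.04 Å too short. The correction enters the electronic energy only, and the thermal terms are the potential's own.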